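`C[N-:1][N+:2]#[C:5]C(F)(F)F.N#C[C:6]#[C:7]C#N`

On seeing the two structures, the forecaster thought of a cycloaddition in which a three-atom unit would add across a triple bond and close a pyrazole ring. The drawn molecules make the bookkeeping plain: partner A is `C[N-][N+]#CC(F)(F)F`, which bears N1, N2 and C5, and partner B is `N#CC#CC#N`, which bears C6 and C7. In partner A the nitrogen N1 bears the methyl group and the carbon C5 bears the trifluoromethyl group, with N2 between them. In partner B each of the two alkyne carbons bears one cyano group. The bond C5-C6 forms and the bond N1-C7 forms, and the product `C[n:1]1[n:2][c:5](C(F)(F)F)[c:6](C#N)[c:7]1C#N` is a ring of five atoms as drawn.

The forecaster reasoned that the two cyano groups would make the alkyne a strong taker of electrons. It reasoned that the main interaction would therefore run from the occupied orbital of the three-atom unit into the empty orbital of the alkyne. The trifluoromethyl group was expected to weaken that donation somewhat, so the forecaster expected a barrier that would be low yet not vanishing. For the two new bonds, the forecaster argued that the carbon end of the three-atom unit should carry the larger frontier amplitude. The contact at carbon was therefore expected to be the shorter of the two at the saddle point. The forecaster judged that the two equivalent cyano groups would not bias the alkyne ends, so the difference between the two lengths should stay moderate. Finally, the forecaster expected a strong release of energy on forming the ring, and with a low barrier the transition state should then come early on the path.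

Geometry comes before energy. At the saddle point the reacting atoms form a ring of five atoms. The optimised structure has C5-C6 at 2.30 Å at the transition state. For this carbon-carbon contact, the forecast of 2.20 Å for C5-C6 is 0.10 Å shorter than the calculated value and counts as a hit. The other contact appears as N1-C7 at 2.44 Å. The forecast of 2.45 Å for N1-C7 is 0.01 Å longer than the calculated value and counts as a hit. For scale, the finished ring shows C5-C6 at 1.42 Å at the product end of the path and N1-C7 at 1.37 Å.

The orbital energies of the two molecules can be set side by side: the gap from the HOMO of partner A to the LUMO of partner B at B3LYP-D3(BJ)/def2-SVP, 3.7 eV, is smaller than the gap from the HOMO of partner B to the LUMO of partner A at B3LYP-D3(BJ)/def2-SVP, 7.7 eV. Counting electrons calls for a convention, and here the bond orders are of Wiberg's kind, in the IAO basis and the charges are IAO charges, at B3LYP-D3(BJ)/def2-SVP. By that count partner A has given up 0.18 e of charge at the transition state, and partner B has taken up 0.18 e of charge at the transition state.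

Reaching the saddle point means bending both molecules. The calculation assigns 8.5 kcal/mol of electronic energy to distort partner A into its transition-state shape at B3LYP-D3(BJ)/def2-SVP in the gas phase. The alkyne requires 6.9 kcal/mol of electronic energy to distort partner B into its transition-state shape at B3LYP-D3(BJ)/def2-SVP in the gas phase. Against these costs stands an electronic interaction energy of -15.9 kcal/mol between the two distorted partners at the transition state at B3LYP-D3(BJ)/def2-SVP in the gas phase.

The height of the barrier needs a reference point: barriers are counted from the complex of the two partners; unless something else is named they are given in electronic energy, in the gas phase, at ωB97M-V/def2-TZVP//B3LYP-D3(BJ)/def2-SVP. Counted from another starting point, the separated molecules, there is a -0.4 kcal/mol barrier in electronic energy above the separated molecules at B3LYP-D3(BJ)/def2-SVP in the gas phase. From the complex, the climb comes out as a 7.4 kcal/mol barrier in electronic energy above the complex of the two partners at ωB97M-V/def2-TZVP//B3LYP-D3(BJ)/def2-SVP in the gas phase. On this quantity, the blind forecast of 9.0 kcal/mol for the barrier in electronic energy above the complex of the two partners at ωB97M-V/def2-TZVP//B3LYP-D3(BJ)/def2-SVP in the gas phase lies 1.6 kcal/mol over the calculated value and counts as a hit. Beyond the saddle point the path ends with a -115.2 kcal/mol reaction energy in electronic energy between the minima at the two ends of the path at ωB97M-V/def2-TZVP//B3LYP-D3(BJ)/def2-SVP in the gas phase.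

What remains is how far the bonds have come at the saddle point. In terms of bond order, C5-C6 stands at 17% of its change in bond order at the transition state, and N1-C7 stands at 13% of its change in bond order. For both new bonds, the two forming bonds have made 15% of their change in bond order on average. As to the place of the saddle point on the path, the blind forecast that the transition state would be early holds: the saddle point is early.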